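`COC(OC)c1cccc[c:5]1[N+:7]#[C-:9]`

C5-C9 and C5-N7 are the two bonds at issue in `COC(OC)c1cccc[c:5]1[N+:7]#[C-:9]>>COC(OC)c1cccc[c:5]1[C:9]#[N:7]`. As drawn, from left to right, this step is a rearrangement of an isocyanide to a nitrile. The left side is a benzene ring with two groups on neighbouring ring carbons: the isocyanide group and a dimethoxymethyl group, whose carbon holds one hydrogen and two methoxy groups. C5 is the ring carbon that bears the isocyanide group; one ring neighbour of C5 carries the dimethoxymethyl group and the other carries a hydrogen. N7 stands between C5 and C9, joined to C9 by a triple bond, and C9 is the end atom of the group, with nothing else on it. As drawn, N7 has a formal plus charge and C9 a formal minus charge. On the right side, C5-C9 is the new bond and C5-N7 is gone. The product is a benzene ring bearing a cyano group beside the dimethoxymethyl group. There C9 stands between C5 and N7, joined to N7 by a triple bond, N7 is the end atom, and both atoms are drawn uncharged. Electronic energies in the gas phase are used throughout; both levels are run on one set of geometries, from B3LYP-D3(BJ)/def2-SVP; each reaction energy is taken between the reactant and the product, each at its lowest located minimum. This step's reaction energy reads -19.1 kcal/mol at B3LYP-D3(BJ)/def2-SVP and -20.8 kcal/mol at B3LYP-D3(BJ)/def2-TZVP: the reaction energy shifts by -1.7 kcal/mol. In this class, with 192 steps counted, shifts run from -1.7 kcal/mol to -1.3 kcal/mol in eight cases of ten, with a median of -1.6 kcal/mol; among those counted, this step lies at the lower end of that span. With a further step of this class in hand, its reaction energy at B3LYP-D3(BJ)/def2-SVP less 1.6 kcal/mol stands for the one at B3LYP-D3(BJ)/def2-TZVP, allowing 0.3 kcal/mol, as far as that span reaches from the median; it is the shift's spread that the margin measures: how near either level comes to the true value is another matter. This step by the rule: -19.1 kcal/mol less 1.6 kcal/mol comes to -20.7 kcal/mol; the calculation at B3LYP-D3(BJ)/def2-TZVP has -20.8 kcal/mol, 0.1 kcal/mol away, inside the margin.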